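Question: which bonds change in the step `C/N=[C:8](\N)[C:5](C)(C)[C-:2]=[NH2+:9]>>C/N=[C:8](\N)[C:2]([NH2:9])=[C:5](C)C`, and how far does its barrier depend on the method of calculation? Next to the reacting carbon C2 stands C5, a quaternary carbon with two methyl groups, and C5 also carries C8, the carbon of an amidine group with an amino group and a methylimino group.

A carbon-carbon bond forms, a carbon-carbon bond breaks, a carbon-carbon single bond becomes a double bond and a carbon-nitrogen double bond becomes a single bond: this step and the other members of its class, steps that start from one molecule, taken from a public data set and computed anew, share this pattern of bonds. In the steps of one class the same bonds change and the same ones share an atom; the members have at most 10 non-hydrogen atoms.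

The reactant is a single neutral molecule with two formal charges side by side: C2 carries the negative one and N9, with its two hydrogens, the positive one. C2 has no hydrogen, and its neighbours are C5 and N9, to which it is double-bonded. C8 is the atom that changes its neighbour: the C8-C2 bond forms and the C8-C5 bond breaks, so C8 passes from C5 to C2. C2-N9 drops to a single bond and C2-C5 rises to a double bond. At the saddle point C2, C5 and C8 form a ring of three atoms, and N9 lies outside it. The product carries no formal charges: C2 now bears C8 and an amino group, and C5 is the other end of a new carbon-carbon double bond.

Counted from the minimum at the reactant end of the path: electronic energies, gas phase, geometries from B3LYP-D3(BJ)/def2-SVP throughout. Between B3LYP/def2-SVP and B3LYP-D3(BJ)/def2-SVP this step's barrier moves by +1.1 kcal/mol: from 29.1 kcal/mol to 30.2 kcal/mol. The class's own record, 137 steps computed alike: a median move of +0.2 kcal/mol, eight of ten from -0.4 kcal/mol to +0.6 kcal/mol: this step lies over the upper end of that span. In the median the class hardly moves, by +0.2 kcal/mol: what matters is the allowance; for a next step of this class computed alike, add the class's median to its barrier at B3LYP/def2-SVP and allow 0.6 kcal/mol either way for the barrier at B3LYP-D3(BJ)/def2-SVP: the sum lay that near in eight of ten or more of the steps counted. For this step the sum of 29.1 kcal/mol and the median is 29.3 kcal/mol; the barrier at B3LYP-D3(BJ)/def2-SVP is 30.2 kcal/mol, 0.9 kcal/mol away, outside the allowance; without the median the distance is 1.1 kcal/mol. This step belongs to the 137 steps counted.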